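Let us start with what the drawing gives us: `Cl[C:8][CH3:2]>>Cl[CH:8]=[CH2:2]`. On the left, C8 carries the chlorine and is joined to C2, and as drawn it has no hydrogen. C2 is a methyl group with three hydrogens, one of them named H2. On the right, C8 carries the chlorine and the former H2, and C2 is a methylene end.

The step drawn here, read from left to right, is a 1,2-shift of hydrogen in a singlet carbene.

We can read the bond changes straight from the drawing. The H2-C2 bond breaks and H2-C8 forms. In the same step C2-C8 rises to a double bond. The chlorine stays on C8 on both sides.

We have one set of structures to work with. The saddle point and the minima on both sides were optimised at B3LYP-D3(BJ)/def2-SVP, and the energies at B3LYP/def2-SVP and ωB97X-D/6-311+G(d,p) are single points on those geometries. What do we want to know about this one saddle point? How high does it stand over the reactant, and how far does that number differ from level to level?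

We fix the terms before we write any energy on the board: the level is B3LYP-D3(BJ)/def2-SVP in the gas phase, the energies are given in electronic energy and a barrier is counted from the reactant at its lowest located minimum, unless something else is named.

We take the shifts ahead of the barriers themselves, beginning with the level whose name differs from the geometry's own by the dispersion term alone. Set against B3LYP-D3(BJ)/def2-SVP, B3LYP/def2-SVP//B3LYP-D3(BJ)/def2-SVP moves the barrier, counted from the reactant at its lowest located minimum, by 0.0 kcal/mol: the two values count as about the same; both barriers are in electronic energy in the gas phase. The remaining level carries another functional and another basis set in its name. Set against B3LYP-D3(BJ)/def2-SVP, ωB97X-D/6-311+G(d,p)//B3LYP-D3(BJ)/def2-SVP moves the barrier, counted from the reactant at its lowest located minimum, by 0.4 kcal/mol: the two values count as about the same; both barriers are in electronic energy in the gas phase.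

Now the barriers, in the same order, with the geometry's own level at the head. For the passage of the hydrogen from C2 to C8, the calculation has a barrier of 13.3 kcal/mol in electronic energy above the reactant at its lowest located minimum at B3LYP-D3(BJ)/def2-SVP in the gas phase. The next entry on the board is a barrier of 13.3 kcal/mol in electronic energy above the reactant at its lowest located minimum at B3LYP/def2-SVP//B3LYP-D3(BJ)/def2-SVP in the gas phase. Closing the list, we write down a barrier of 12.9 kcal/mol in electronic energy above the reactant at its lowest located minimum at ωB97X-D/6-311+G(d,p)//B3LYP-D3(BJ)/def2-SVP in the gas phase.

What about the two ends of the path? As drawn, C8 has two bonds on the left, and on the right each carbon has four. How far apart in energy do the two structures lie? Reading the drawing from left to right, the optimised structures come with a reaction energy of -58.5 kcal/mol in electronic energy between the reactant and the product, each at its lowest located minimum at B3LYP-D3(BJ)/def2-SVP in the gas phase. Beside it we place a reaction energy of -58.4 kcal/mol in electronic energy between the reactant and the product, each at its lowest located minimum at B3LYP/def2-SVP//B3LYP-D3(BJ)/def2-SVP in the gas phase. The list closes with a reaction energy of -57.5 kcal/mol in electronic energy between the reactant and the product, each at its lowest located minimum at ωB97X-D/6-311+G(d,p)//B3LYP-D3(BJ)/def2-SVP in the gas phase.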